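The forecaster could see two drawn structures, the list of changing bonds, and the level and medium of the calculation; it could see no geometry of the saddle point and no energy. The reactant is `C[O:9][CH:3](C)[C:5](=O)[N:1](C)C` and the product is `C[O:9][C:5](=O)[CH:3](C)[N:1](C)C`. In the reactant the methoxy oxygen O9 is bonded to C3, a carbon that also bears a methyl group, and the dimethylamino nitrogen N1 is bonded to the carbonyl carbon C5, which is the neighbour of C3. In the product the two groups have exchanged their carbons. C3-N1 forms and C5-O9 forms, while C3-O9 breaks and N1-C5 breaks. The reacting atoms C3, C5, N1 and O9 make up a ring of four atoms at the transition state.

From these drawings the forecaster pictured a tight four-centre arrangement in which both migrating groups would be partly bonded to both carbons at once. It reasoned that the gas phase would offer no ionic alternative of low energy. The forecaster thought the carbonyl carbon could help by accepting the incoming oxygen. The forecaster judged the amide nitrogen a poor leaving group because its lone pair was thought to be shared with the carbonyl group, and it reasoned that the methoxy oxygen should leave a saturated carbon just as unwillingly. A very high barrier was therefore expected. The forecaster argued that the two sides should be close in energy, and it concluded that the transition state would therefore be central. For the two bonds at C3 the forecaster expected stretched distances of like size, and it reasoned that C3-O9 should be the slightly shorter one since oxygen is the smaller atom.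

What the calculation places at the saddle point can be set beside this, geometry first. The four-membered array shows lengths of 2.30 Å for C3-N1 and 1.61 Å for C5-O9 and 2.21 Å for C3-O9 and 1.48 Å for N1-C5 at the transition state. Within the pair of bonds to oxygen, C5-O9 at the transition state, 1.61 Å, is shorter than C3-O9, 2.21 Å. A word on definitions is needed for what follows: bond orders are Wiberg bond orders in the IAO basis and charges are IAO charges, at B3LYP-D3(BJ)/def2-SVP on the data set's geometries. Of the two forming bonds, the bond order of C3-N1 at the transition state, 0.29, is smaller than that of C5-O9, 0.61. Of the two breaking bonds, the bond order of N1-C5 at the transition state, 0.87, is larger than that of C3-O9, 0.25. As shares of each bond's change between the reactant and the product, C3-O9 has made 75% of its change in bond order at the transition state, and C5-O9 has made 56% of its change in bond order. For the two bonds to nitrogen, N1-C5 has made 29% of its change in bond order, and C3-N1 has made 28% of its change in bond order. The calculation gives a synchronicity of 0.74 at the transition state, and the four forming and breaking bonds have made 47% of their change in bond order on average at the transition state. The charges show C5 with a charge of 0.48 e and O9 with a charge of -0.46 e.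

The question of height comes next, and it requires a convention: energies are given in electronic energy at B3LYP-D3/TZVP in the gas phase, unless something else is named, and a barrier is counted from the reactant as the data set optimised it on its own. The saddle point and the energies, at B3LYP-D3/TZVP, come from the RGD1 data set, which assigned the saddle point to this reaction with a trained classifier and reports no path followed from it at a DFT level; ours, on the data set's geometries, are the bond orders and charges, at B3LYP-D3(BJ)/def2-SVP. What is shown, then, is a saddle point and two separately optimised sides. For the forward direction the calculation gives a barrier in electronic energy at B3LYP-D3/TZVP in the gas phase (above the reactant as the data set optimised it on its own) that comes to 78.8 kcal/mol. Between the two sides it gives a -1.2 kcal/mol reaction energy in electronic energy at B3LYP-D3/TZVP in the gas phase (between the molecules of the two sides, each as the data set optimised it on its own). The back reaction has a reverse barrier in electronic energy at B3LYP-D3/TZVP in the gas phase (above the product as the data set optimised it on its own) that comes to 80.0 kcal/mol.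

The verdicts can now be taken item by item. On the height of the step: the blind forecast of 66.0 kcal/mol for the barrier in electronic energy at B3LYP-D3/TZVP in the gas phase (above the reactant as the data set optimised it on its own) was 12.8 kcal/mol too low. On the forming bond at C3: the blind forecast of 2.05 Å for C3-N1 at the transition state was 0.25 Å too short. On the breaking bond at the same carbon: the forecast of 1.95 Å for C3-O9 was 0.26 Å too short. On the position of the saddle point between the two sides: the blind forecast that the transition state would be central holds: this is a central transition state.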